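A forecaster who meets this step has the structures, the bonds that change, the level, the medium and the question, and no number of the calculation. The step as drawn is `C/[CH:5]=[CH:9]\[CH:6]=[O:8].CCO[CH:2]=[C:1](C)C>>CCO[C@H:2]1[O:8][CH:6]=[CH:9][C@H:5](C)[C:1]1(C)C`. As drawn, from left to right, this step is a hetero-Diels-Alder reaction of a heterodiene with an alkene. Partner A is `C/[CH:5]=[CH:9]\[CH:6]=[O:8]`, which bears C5, C6, O8 and C9, and partner B is `CCO[CH:2]=[C:1](C)C`, which bears C1 and C2.

The drawing fixes the connectivity. In partner A, C5 carries a methyl group and is doubly bonded to C9, C9 is joined to C6, and C6 is doubly bonded to O8. In partner B, C2 carries the ethoxy group and is doubly bonded to C1, which carries two methyl groups. Two bonds form, C5-C1 and O8-C2, and a six-membered ring closes. Partner A brings four ring atoms, C5, C9, C6 and O8, and partner B brings two, C1 and C2. In the product C9-C6 rises to a double bond, while C5-C9, C6-O8 and C1-C2 each drop to a single bond. The product keeps the ethoxy group on C2, now next to O8 in the ring, the methyl group on C5 and both methyl groups on C1. What the drawing leaves open is how long each forming bond is at the saddle point, how far along the path that point lies and how high the barrier stands.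

The forecaster reasoned that the ethoxy group would make partner B electron rich and that the aldehyde end would make partner A electron poor. It reasoned that the electronic demand should run from partner B toward partner A. C1 was thought to be the nucleophilic carbon and C5 the electrophilic one. The forecaster inferred that the two new bonds should form out of step, with C5-C1 the shorter and O8-C2 long and weakly engaged. The forecaster argued that the two methyl groups on C1 and the one on C5 would stretch C5-C1 somewhat and raise the barrier. The forecaster assumed that the product would form without strong driving force, and it concluded that this too should weigh on the barrier. The forecaster pictured a saddle point early on the path, with the leading bond still extended and the trailing bond barely begun.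

The calculation takes these questions in turn: geometry, then bonding, then energy. The optimised structure has C5-C1 measuring 1.95 Å at the transition state. The forecast of 2.15 Å for C5-C1 is 0.20 Å longer than the calculated value. At the oxygen terminus, the same structure has O8-C2 measuring 2.46 Å. The forecast of 2.60 Å for O8-C2 is 0.14 Å longer than the calculated value and counts as a hit. For comparison, the finished ring has C5-C1 measuring 1.56 Å at the product end of the path and O8-C2 measuring 1.43 Å.

Lengths alone leave the bonding open. By bond order is meant the Wiberg bond order in the IAO basis, by charge the IAO charge, at B3LYP-D3(BJ)/def2-SVP. The two forming bonds carry a C5-C1 bond order of 0.54 at the transition state and an O8-C2 bond order of 0.18. Within partner A the saddle point shows a C9-C6 bond order of 1.42, a C5-C9 bond order of 1.27 and a C6-O8 bond order of 1.49. In partner B the same structure has a C1-C2 bond order of 1.29. C5-C1 has made 56% of its change in bond order, and O8-C2 has made 19% of its change in bond order. On average the two forming bonds stand at 38% of their change in bond order. The blind forecast that the transition state would be early holds: the saddle point is early. The path runs in one stage, and along the path O8-C2 lags behind C5-C1.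

Attention now turns to energy. Unless something else is named, barriers are counted from the complex of the two partners and given in free energy (low modes after Grimme, 1 M), in the gas phase, at ωB97M-V/def2-TZVP//B3LYP-D3(BJ)/def2-SVP. The transition state computed for this step is the endo one. The orbitals of the two partners come next, then the charge at the saddle point. Between the partners, the gap from the HOMO of partner B to the LUMO of partner A at B3LYP-D3(BJ)/def2-SVP, 3.8 eV, is smaller than the gap from the HOMO of partner A to the LUMO of partner B at B3LYP-D3(BJ)/def2-SVP, 7.9 eV. At the saddle point, partner B has given up 0.35 e of charge at the transition state, and partner A has taken up 0.35 e of charge at the transition state. Over the whole step the calculation has a reaction energy of -21.8 kcal/mol between the minima at the two ends of the path, in free energy (low modes after Grimme, 1 M) at ωB97M-V/def2-TZVP//B3LYP-D3(BJ)/def2-SVP in the gas phase. At this level and between these minima, the driving force is stronger than the forecaster assumed.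

Then comes the cost of bending each partner into its saddle-point shape. The electronic distortion energy of partner B at B3LYP-D3(BJ)/def2-SVP in the gas phase, 17.8 kcal/mol, is smaller than that of partner A, 27.0 kcal/mol. The 27.0 kcal/mol of electronic energy to distort partner A, the 17.8 kcal/mol of electronic energy to distort partner B and the electronic interaction energy of -28.3 kcal/mol between them add up to the barrier of 16.5 kcal/mol in electronic energy above the separated molecules at B3LYP-D3(BJ)/def2-SVP in the gas phase.

The last question is the height of the step. The computed path has a barrier of 31.1 kcal/mol above the complex of the two partners, in free energy (low modes after Grimme, 1 M) at ωB97M-V/def2-TZVP//B3LYP-D3(BJ)/def2-SVP in the gas phase. The blind forecast of 29.0 kcal/mol for the barrier in free energy (low modes after Grimme, 1 M) above the complex of the two partners at ωB97M-V/def2-TZVP//B3LYP-D3(BJ)/def2-SVP in the gas phase lies 2.1 kcal/mol under the calculated value.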